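Start at the reactant end of the path, before any bond has started to change, with the reaction as drawn: `Fc1cc(F)cc([C:8]2=[CH:1][CH2:9]O[CH2:6]2)c1>>Fc1cc(F)cc(-[c:8]2[cH:1][cH:9]o[cH:6]2)c1.[H][H]`. The step drawn here, read from left to right, is a loss of dihydrogen from a five-membered ring (a 1,4-elimination across the ring).

As a synthetic chemist I read the left-hand structure atom by atom. The molecule is a dihydrofuran with an aryl group on it, and its ring has five members: four carbons and one oxygen. Going round from the double bond, C8 carries the aryl group and is double-bonded to C1, which bears one hydrogen. C1 is joined to C9, a methylene carbon. C9 is joined to the ring oxygen, the oxygen to C6, a second methylene carbon, and C6 closes the ring at C8. The aryl group is a phenyl ring with a fluorine on each of the two positions meta to its link with C8. C1, C6 and C9 bear only hydrogen as substituents. So the two methylene carbons each sit next to the ring oxygen. Their other neighbours differ: C9 is next to C1, the alkene carbon with a hydrogen, and C6 is next to C8, the alkene carbon with the aryl group.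

Each methylene carbon holds two hydrogens, and one from each takes part: H9 on C9 and H6 on C6. Two bonds break, H9-C9 and C6-H6. One new bond forms, H9-H6, and that pair leaves as dihydrogen, `[H][H]`. The remaining hydrogen on C9 and the remaining hydrogen on C6 stay in place, and C1 keeps its own. Inside the ring, the bonding among the carbons rearranges. C9-C1 rises to a double bond, C8-C6 rises to a double bond, and C1-C8 drops to a single bond. Both carbon-oxygen bonds are drawn single at each end of the reaction. The organic product is the furan `Fc1cc(F)cc(-[c:8]2[cH:1][cH:9]o[cH:6]2)c1`, with the aryl group still on C8. One molecule goes in, two come out, and the drawn equation holds no reagent, no base and no metal.

At B3LYP-D3(BJ)/def2-SVP in the gas phase: electronic energies, counted from the minimum at the reactant end of the path; a bond's progress is the share made of its change in Wiberg bond order between the path's two ends. 51.3 kcal/mol is the barrier, +12.4 kcal/mol the reaction energy. The saddle point has H9-H6 at 1.05 Å (bond order 0.42), H9-C9 at 1.52 Å (bond order 0.45) and C6-H6 at 1.50 Å (bond order 0.47). At the saddle point the three forming and breaking bonds have come 48% of their way on the mean; its class, 128 steps computed alike, has a median of 47%, with eight of ten from 45% to 55%: this step lies inside that span. Halved at the median of their reaction energies, +10.1 kcal/mol, these steps show a median of 45% at the saddle points of the less uphill half and of 48% in the other half: in this class the bonds have come less far at the saddle points of the less uphill steps; this step is of the more uphill half. Taken class by class, 87 classes computed alike: the classes' saddle points lie at a median of 27% in the third with the most downhill median reaction energies (-107.9 kcal/mol to -31.5 kcal/mol), 39% in the middle third, 51% in the third at the uphill end (-9.5 kcal/mol to +39.7 kcal/mol); this step's class, at +10.1 kcal/mol, belongs to the last third; for related steps textbooks know this direction, the more downhill the earlier the saddle point, as the Hammond postulate. Within 8 points of the median of this step's class: there lie eight of ten or more of its steps, and so much a next step of the class has to allow for; less far the less uphill that next step is.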